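`[BH3-:9][NH3+:2].Clc1ccccc1[CH:6]=[O:7]`

This is a plain carbonyl reduction by ammonia borane, so take the two partners in turn. Boron B9 carries three hydrogens and its bond to nitrogen N2, and N2 carries three hydrogens of its own. Neither atom bears a carbon group, and the drawing puts a formal minus on boron and a formal plus on nitrogen. The other partner is an aldehyde. Carbon C6 bears one hydrogen, a double bond to oxygen O7 and a benzene ring. The ring carbon next to the one holding C6 bears a chlorine, which puts that group ortho to the aldehyde. O7 has C6 as its only neighbour.

The reaction as drawn is `[BH3-:9][NH3+:2].Clc1ccccc1[CH:6]=[O:7]>>[BH2:9][NH2:2].Clc1ccccc1[CH2:6][OH:7]`.

Read it from left to right. H2 starts on nitrogen and ends on oxygen. H9 starts on boron and ends on carbon. So the aldehyde takes up two hydrogens, one at each end of its carbon-oxygen double bond, and becomes the benzyl alcohol `[OH:7][CH2:6]c1ccccc1Cl`, with the chlorine still in place. What remains of ammonia borane is `BN`: boron and nitrogen are still joined, each with two hydrogens, and the formal charges are gone. Two bonds to hydrogen break and two new ones form. C6-O7 drops to a single bond. The chlorine and the ring carbons take part in none of these changes. Aldehyde in, alcohol out, and the whole exchange is drawn as one step, with one saddle point between the complex of the two partners and the two products.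

Energies are electronic, at B3LYP-D3(BJ)/def2-SVP; the barrier is counted from the complex of the two partners; each number in a solvent rests on single points at the gas-phase geometries and is set against the gas phase; 0.5 kcal/mol or less counts as about the same. The calculation finds a barrier of 11.4 kcal/mol in the gas phase for this step. For acetonitrile, the conductor-like model raises the barrier by 2.9 kcal/mol; SMD raises it by 4.0 kcal/mol. For toluene, the conductor-like model raises the barrier by 1.6 kcal/mol; SMD raises it by 1.9 kcal/mol. Of the two solvents in the conductor-like model, acetonitrile gives the higher barrier, by 1.3 kcal/mol. Charges are IAO charges. The named atoms are N2 and its hydrogen H2, B9 and its hydrogen H9, and the aldehyde carbon C6 with its oxygen O7: H2-N2 and B9-H9 break, H2-O7 and H9-C6 form, and C6-O7 drops to a single bond. Signs aside, the named atoms bear about as much charge at the transition state as at the reactant end of the path. In every 100 steps computed alike whose named atoms bear about as much charge, signs aside, at the transition state, acetonitrile in the conductor-like model lowers the barrier in 46, raises it in 18 and leaves it about the same in 36: this step belongs to the 18 with the higher barrier; in SMD acetonitrile raises this step's barrier.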